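I start with what is drawn. The reactant is `CC1=[N:6][CH:4](C)[CH2:8]CO1`, a six-membered ring. C4 is a ring carbon. It carries a methyl group and the hydrogen H4. On one side it is bonded to the nitrogen N6, which is double-bonded to the next ring carbon. That carbon bears a methyl group and the ring oxygen. On the other side of C4 sits the ring methylene C8, and one further methylene links C8 to the oxygen.

Now the product, `CC(OC[CH3:8])=[N+:6]=[C-:4]C`. The ring is gone. C4-C8 breaks. C4-H4 breaks. C8-H4 forms. So C8 turns into the methyl end of an ethyl group on oxygen. C4 keeps its methyl group and is drawn with a negative charge, N6 with a positive one. The three reacting atoms C4, H4 and C8 make a three-membered ring at the transition state.

What would one expect without numbers? The forecaster reasoned that the step is the reverse of a carbene insertion into a carbon-hydrogen bond. The forecaster argued that such insertions cross small barriers, so the reverse should cost the whole energy of reaction and somewhat beyond. It reasoned that nitrogen and the methyl group would steady the product, but it still expected a high-energy dipole to come from a normal closed-shell ring. For the sequence, the forecaster thought that the ring bond would stretch ahead of the hydrogen shift, with H4 expected to complete its move afterwards. The forecaster expected a late transition state, since it judged the step to be strongly uphill. It expected the staggering of the two events to give a path in two stages.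

I commit to walking the path. Two conventions come before anything else. On energies: energies are given in electronic energy at B3LYP-D3(BJ)/def2-SVP in the gas phase, unless something else is named, and a barrier is counted from the minimum at the reactant end of the path. On the bonding measures: the charges are IAO charges and the bond orders are of Wiberg's kind, in the IAO basis.

I look near the start of the bond-changing stretch. Where does H4 stand, and how long is the ring bond? The calculation gives a clear snapshot: 1% into the stretch of the path in which the bonds change, the electronic energy at B3LYP-D3(BJ)/def2-SVP in the gas phase stands at 31.6 kcal/mol above the minimum at the reactant end of the path; C8-H4 is 2.41 Å long (bond order 0.00), C4-H4 is 1.10 Å long (0.93), C4-C8 is 2.03 Å long (0.83).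

Next question: how high is the top? The calculation gives a 76.1 kcal/mol barrier in electronic energy above the minimum at the reactant end of the path at B3LYP-D3(BJ)/def2-SVP in the gas phase. Single points on the same geometries give an 84.8 kcal/mol barrier in electronic energy above the minimum at the reactant end of the path at ωB97M-V/def2-TZVP//B3LYP-D3(BJ)/def2-SVP in the gas phase. On the height, the blind forecast of 65.0 kcal/mol for the barrier in electronic energy above the minimum at the reactant end of the path at B3LYP-D3(BJ)/def2-SVP in the gas phase came out 11.1 kcal/mol too low.

Where on the stretch is that top? By the calculation, the transition state lies at 49% of the stretch of the path in which the bonds change. On the position, the blind forecast that the transition state would be late does not hold: judged by how far the bond changes have come, the transition state is central.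

Now I move past the top and look at the same three contacts again. Which carbon holds H4 there, and what is left between the two carbons? In the calculation, 76% into the stretch of the path in which the bonds change, the electronic energy at B3LYP-D3(BJ)/def2-SVP in the gas phase stands at 64.5 kcal/mol above the minimum at the reactant end of the path; C8-H4 is 1.11 Å long (bond order 0.81), C4-H4 is 1.66 Å long (0.13), C4-C8 is 2.55 Å long (0.10).

How do the three bonds compare at the top? There, at the transition state, C8-H4 is less advanced than C4-C8, and C4-C8 is further along than C4-H4 at the transition state. The midpoints give a second view: C4-C8 is half changed at 43% of the stretch of the path in which the bonds change, while C8-H4 is half changed at 53% of that stretch. On the sequence, the blind forecast that C4-C8 would change before C8-H4 along the path has the numbers leaning its way: they put C4-C8 ahead, though not by enough on every measure for a firm call.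

One question is left, the shape of the path. Here the forecast that the path would run in two stages does not hold: the path has a single stage.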